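In `CC(=O)OC[C:6]#[N+:9][C-:3](C)[CH:1]=[CH2:5]>>CC(=O)OC[C:6]1=[N:9][C:3](C)=[CH:1][CH2:5]1`, C6 carries a methylene group bearing an acetoxy group, and N9 stands next to C6 with a formal positive charge. C3, on the other side of N9, has the formal negative charge, a methyl group and a vinyl group made of C1 and C5. The terminal carbon C5 is the atom that meets C6: the bond C6-C5 forms, C6-N9 drops from a triple to a double bond, C3-C1 rises to a double bond and C1-C5 drops to a single bond. The formal charges are gone on the right. The product holds a five-membered ring.

The step drawn here, read from left to right, is a 1,5-electrocyclisation of a C-vinyl nitrile ylide.

How high is the barrier of this step, and is that height one number or several? Which values move when the kind of energy changes, and which when the level of theory does?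

The height comes first, and it needs a convention: here the level is ωB97M-V/def2-TZVP//B3LYP-D3(BJ)/def2-SVP in the gas phase, energies are told in electronic energy and a barrier is measured from the reactant at its lowest located minimum, save where something else is named. The saddle point of this step has an 11.2 kcal/mol barrier at ωB97M-V/def2-TZVP//B3LYP-D3(BJ)/def2-SVP in the gas phase, in electronic energy, above the reactant at its lowest located minimum.

What does the kind of energy do to that figure? With zero-point energy included, the same saddle point has a 10.7 kcal/mol barrier at ωB97M-V/def2-TZVP//B3LYP-D3(BJ)/def2-SVP in the gas phase, in electronic energy with zero-point energy, above the reactant at its lowest located minimum. Enthalpy brings a 10.1 kcal/mol barrier at ωB97M-V/def2-TZVP//B3LYP-D3(BJ)/def2-SVP in the gas phase, in enthalpy, above the reactant at its lowest located minimum. Free energy brings an 11.7 kcal/mol barrier at ωB97M-V/def2-TZVP//B3LYP-D3(BJ)/def2-SVP in the gas phase, in free energy (harmonic, 1 atm), above the reactant at its lowest located minimum. Treating the low modes separately gives an 11.4 kcal/mol barrier at ωB97M-V/def2-TZVP//B3LYP-D3(BJ)/def2-SVP in the gas phase, in free energy (low modes after Grimme, 1 atm), above the reactant at its lowest located minimum.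

A free energy also depends on its standard state, the reference to which each species is referred: a fixed pressure for a gas, a fixed concentration for a dissolved substance. With the other reference, the calculation has an 11.7 kcal/mol barrier at ωB97M-V/def2-TZVP//B3LYP-D3(BJ)/def2-SVP in the gas phase, in free energy (harmonic, 1 M), above the reactant at its lowest located minimum. The low-mode treatment on that reference yields an 11.4 kcal/mol barrier at ωB97M-V/def2-TZVP//B3LYP-D3(BJ)/def2-SVP in the gas phase, in free energy (low modes after Grimme, 1 M), above the reactant at its lowest located minimum.

How do the kinds of energy stand at the level of the geometry itself? Here, at B3LYP-D3(BJ)/def2-SVP in the gas phase, electronic energy with zero-point energy in place of electronic energy moves the barrier, counted from the reactant at its lowest located minimum, by 0.5 kcal/mol: the two values count as about the same. Turning to enthalpy, at B3LYP-D3(BJ)/def2-SVP in the gas phase, enthalpy in place of electronic energy lowers the barrier, counted from the reactant at its lowest located minimum, by 1.1 kcal/mol. For the harmonic free energy, at B3LYP-D3(BJ)/def2-SVP in the gas phase, free energy (harmonic, 1 atm) in place of electronic energy moves the barrier, counted from the reactant at its lowest located minimum, by 0.5 kcal/mol: the two values count as about the same.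

And the level of theory? Level after level on the same structures (the saddle point and the minima on both sides, from B3LYP-D3(BJ)/def2-SVP), the barrier in electronic energy above the reactant at its lowest located minimum in the gas phase reads 13.1 kcal/mol at B3LYP-D3(BJ)/def2-SVP, 13.0 kcal/mol at B3LYP-D3(BJ)/def2-TZVP, 13.7 kcal/mol at M06-2X/6-31G(d), 12.8 kcal/mol at ωB97X-D/def2-TZVP and 11.2 kcal/mol at ωB97M-V/def2-TZVP.

Each of these levels can be set against the level of the geometry. For the wider basis, from B3LYP-D3(BJ)/def2-SVP to B3LYP-D3(BJ)/def2-TZVP//B3LYP-D3(BJ)/def2-SVP the barrier, counted from the reactant at its lowest located minimum, moves by 0.1 kcal/mol: the two values count as about the same; both barriers are in electronic energy in the gas phase. For the next functional, from B3LYP-D3(BJ)/def2-SVP to M06-2X/6-31G(d)//B3LYP-D3(BJ)/def2-SVP the barrier, counted from the reactant at its lowest located minimum, moves by 0.6 kcal/mol: the two values count as about the same; both barriers are in electronic energy in the gas phase. For the last comparison, from B3LYP-D3(BJ)/def2-SVP to ωB97X-D/def2-TZVP//B3LYP-D3(BJ)/def2-SVP the barrier, counted from the reactant at its lowest located minimum, moves by 0.3 kcal/mol: the two values count as about the same; both barriers are in electronic energy in the gas phase.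

Where does the step lead?

The ring closes with a -47.9 kcal/mol reaction energy at ωB97M-V/def2-TZVP//B3LYP-D3(BJ)/def2-SVP in the gas phase, in electronic energy, between the minima at the two ends of the path.

The geometry's own level gives a -39.2 kcal/mol reaction energy at B3LYP-D3(BJ)/def2-SVP in the gas phase, in electronic energy, between the minima at the two ends of the path.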